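What is the barrier of the step `Clc1n(cn[c:8]1[Cl:7])S(=O)(c1c(OC)cc(C)c(c1)C(C)C)=O.c1c[c:1](ccc1F)[O-:6]>>CC(c1cc(S(=O)(n2c(Cl)[c:8]([O:6][c:1]3ccc(F)cc3)nc2)=O)c(cc1C)OC)C.[Cl-:7]`, and how does its value depend on the kind of energy and on where the count begins?

The substrate holds a ring of five atoms, two of them nitrogens. In that ring, C8 is bonded to Cl7, to a ring nitrogen and to a ring carbon that bears the second chlorine. This neighbouring carbon is bonded to the other ring nitrogen, which carries the sulfonyl group with its substituted aryl ring. In the 4-fluorophenoxide, O6 bears the negative charge and stands on C1, and the fluorine stands para to C1. Comparing the two sides of the equation, C8-O6 forms and C8-Cl7 breaks. Chloride is the second product, and the chlorine on the neighbouring ring carbon stays in place. In kind, the step is an attack by an anionic nucleophile at an aromatic carbon that bears a halogen.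

How high is the saddle point of this step? What happens to that number when the kind of energy changes? And what happens when the zero changes?

Both geometries and energies come from OrbMol v2, a neural network potential. For what comes next, the measure is gas-phase electronic energy, from the isolated molecules, unless said otherwise. The computation shows a barrier of 7.4 kcal/mol in electronic energy above the separated molecules. The path started from a single initial conformer.

Now the kind of energy. In the treatment of low modes after Grimme, the entropy of each vibration lies between that of a harmonic oscillator and that of a free rotor, the softer the vibration the closer to the rotor, while zero-point energy and enthalpy stay harmonic. In free energy (298 K, 1 atm, low modes after Grimme), the barrier from the separate molecules stands 14.2 kcal/mol higher than in electronic energy. The step then has a barrier of 21.6 kcal/mol in free energy above the isolated molecules.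

From where is the barrier counted? From the complex of the two partners the electronic barrier is 7.4 kcal/mol higher than from the separate molecules. For this saddle point that makes a barrier of 14.8 kcal/mol in electronic energy above the complex of the two partners. Beside it stands a barrier of 15.5 kcal/mol in free energy above the complex of both partners.

And where does the step lead? The step has a -37.2 kcal/mol reaction energy in electronic energy from one end of the path to the other, where the products lie together as one complex (a count from the complex of the reactants, not from the separate molecules). The potential imitates ωB97M-V in def2-TZVPD. A shift fitted to DFT on related steps lowered the energy of the saddle point by three tenths of a kcal/mol.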